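`F[B-:1](F)([CH2:5][CH:2]=[CH2:6])[N+:9](Cc1ccc(Cl)cc1)=[CH2:8]`

Six atoms make up the ring in which the bonds change: B1, C5, C2, C6, C8 and N9. Count them round: B1 to C5, C5 to C2, C2 to C6, C6 to C8, C8 to N9, N9 back to B1. A sceptic starts with the drawing itself: `F[B-:1](F)([CH2:5][CH:2]=[CH2:6])[N+:9](Cc1ccc(Cl)cc1)=[CH2:8]>>F[B:1](F)[N:9](Cc1ccc(Cl)cc1)[CH2:8][CH2:6][CH:2]=[CH2:5]`. On the left, B1 carries two fluorine atoms, bears a formal negative charge and is bonded to C5 and to N9. N9 bears a formal positive charge, holds a chlorobenzyl group and is double-bonded to C8. C5 is joined to C2, and C2 is double-bonded to C6. Five of the six links of the ring are drawn on the left; the link between C6 and C8 is missing. On the right, C6-C8 forms and C5-B1 breaks. C2-C5 rises to a double bond, C6-C2 drops to a single bond and N9-C8 drops to a single bond. B1 keeps its two fluorine atoms, N9 keeps its chlorobenzyl group, and both formal charges are gone. As drawn, from left to right, this step is a transfer of the allyl group from boron to the imine carbon within the adduct of an allylborane with an imine, over a ring of six, giving an aminoborane.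

A drawing settles which bonds change; it settles neither when nor at what cost. Heights and bond changes each need a yardstick. Here the level is B3LYP-D3(BJ)/def2-SVP in the gas phase, energies are told in electronic energy and a barrier is measured from the minimum at the reactant end of the path, save where something else is named. This step's numbers are for its boat transition state. As for the bonds and atoms, charges are IAO charges and bond orders are Wiberg bond orders in the IAO basis.

Where along the path does the transition state lie? The transition state lies at 45% of the stretch of the path in which the bonds change. How far have C6-C8 and C5-B1 come there, judged by bond order? Early or late is judged here by the bond orders: on average the two forming and breaking bonds have come 41% of their way at the transition state (early under 40%, late over 60%), which makes it central; the place on the way, in per cent of the stretch, is a second measure. How high is that pass? The calculation finds a barrier of 10.4 kcal/mol in electronic energy above the minimum at the reactant end of the path at B3LYP-D3(BJ)/def2-SVP in the gas phase. Beside it stands a barrier of 15.0 kcal/mol in electronic energy above the minimum at the reactant end of the path at ωB97M-V/def2-TZVP//B3LYP-D3(BJ)/def2-SVP in the gas phase.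

Now the atoms themselves. How far apart are C6 and C8 along the way, and C5 and B1? At 51% of the stretch of the path in which the bonds change, the electronic energy at B3LYP-D3(BJ)/def2-SVP in the gas phase is 9.8 kcal/mol above the minimum at the reactant end of the path, with C6-C8 at 2.05 Å (bond order 0.54), C5-B1 at 1.96 Å (0.45). Do C6-C8 and C5-B1 change one after the other, or together? Along the path C6-C8 and C5-B1 change together. The path has a single stage.

What is left of C5-B1 at the close of the stretch, and what has become of C6-C8? At 100% of the stretch of the path in which the bonds change, the electronic energy at B3LYP-D3(BJ)/def2-SVP in the gas phase is 16.3 kcal/mol below the minimum at the reactant end of the path, with C6-C8 at 1.59 Å (bond order 0.95), C5-B1 at 2.59 Å (0.06). From the point at 100% of that stretch the energy has 9.1 kcal/mol yet to fall to the minimum at the product end of the path. The step comes out with a reaction energy that comes to -25.4 kcal/mol in electronic energy between the minima at the two ends of the path at B3LYP-D3(BJ)/def2-SVP in the gas phase.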